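`c1ccc([CH2:6]/[CH:2]=[CH:9]\[CH:1]=[CH2:5])cc1>>c1ccc(/[CH:6]=[CH:2]/[CH:9]=[CH:1]\[CH3:5])cc1`

`C[Si](C)(C)[CH2:6]/[CH:2]=[CH:9]\[CH:1]=[CH2:5]>>C[Si](C)(C)/[CH:6]=[CH:2]/[CH:9]=[CH:1]\[CH3:5]`

Read from left to right, both reactions drawn here are of one class: each is a [1,5]-sigmatropic hydrogen shift.

The single change between the two structures is the group on C6: the phenyl member carries a phenyl ring there, the trimethylsilyl member a trimethylsilyl group bound through its silicon atom. The rest of the drawing is common to both. Each reactant is an open chain of five carbon atoms, running C5, C1, C9, C2, C6. C5 is a methylene end, double-bonded to C1; C1 is singly bonded to C9; C9 is double-bonded to C2; C2 is singly bonded to C6. The chain holds a conjugated diene, and C6 is a saturated carbon bearing H6, a second hydrogen and the group. In both reactions H6 passes from one end of the chain to the other: the H6-C6 bond breaks and the H6-C5 bond forms. Along the chain, C6-C2 rises to a double bond, C2-C9 drops to a single bond, C9-C1 rises to a double bond and C1-C5 drops to a single bond. The changed group sits directly on an atom that loses a bond, the carbon from which H6 departs. Each product is again a conjugated diene, now ending in a methyl group at C5, with the group on the doubly bonded carbon C6.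

The level B3LYP-D3(BJ)/def2-SVP and the gas phase apply to every barrier here; no lower barrier is named where the two lie within 1.0 kcal/mol; no structure is optimised anew for the other kind of energy: geometries and harmonic frequencies are those of B3LYP-D3(BJ)/def2-SVP; the two barriers have the same kind of zero: the reactant at its lowest located minimum; the zero-point-corrected energy is the electronic energy plus the zero-point energy of the harmonic vibrations.

In electronic energy the calculation gives 31.1 kcal/mol for the phenyl member and 37.1 kcal/mol for the trimethylsilyl member; the gap is 6.0 kcal/mol, and the lower barrier is the phenyl member's.

The phenyl member comes to a barrier of 28.2 kcal/mol in the zero-point-corrected energy, the trimethylsilyl member to one of 34.2 kcal/mol; between the two lies a gap of 6.0 kcal/mol, the phenyl member being the lower.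

The barriers move by -2.9 kcal/mol for the phenyl member and by -2.9 kcal/mol for the trimethylsilyl member between electronic energy and the zero-point-corrected energy; the gap, the trimethylsilyl member's barrier less the phenyl member's, stays at +6.0 kcal/mol: unchanged to the tenth.

For the 155 pairs counted in this class, which 114 reactions make up, by size, the median move is 3.0 kcal/mol for a barrier and 0.1 kcal/mol for a gap, and eight gaps of ten move by 0.2 kcal/mol or less; 61 of the pairs have a gap that is called in electronic energy: in the zero-point-corrected energy the order is kept in 59 of these, turned round in none and too close to call in 2; this pair is one of those counted.

For a further pair of this class, what the gap is in electronic energy serves as the estimate in the zero-point-corrected energy, and eight of ten stay within 0.2 kcal/mol of that; against a gap's 0.1 kcal/mol, a barrier's own median move is 3.0 kcal/mol: twice as much or more; how true the harmonic treatment is lies outside these numbers.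

For this pair the gap's move is 0.0 kcal/mol: within the 0.2 kcal/mol that covers eight cases of ten; the phenyl member has the lower barrier in electronic energy and in the zero-point-corrected energy alike: the order holds.

How often such an estimate holds was counted on some computed cases of the class; for further cases it may hold less often.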